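Let us start with what is drawn in `COC[C@:5](C)([CH2:4][CH:8]=[CH2:3])[CH:9]=[CH2:2]`. C5 is a quaternary carbon: it carries a methyl group, a methoxymethyl group, the allyl arm that begins at C4 and the vinyl arm that begins at C9. The far ends of the two arms, C3 and C2, are both terminal methylene carbons. To reach `COC/[C:5](C)=[CH:9]/[CH2:2][CH2:3][CH:8]=[CH2:4]`, C3-C2 forms and C4-C5 breaks. C8-C4 rises to a double bond and C5-C9 rises to a double bond. C3-C8 drops to a single bond and C9-C2 drops to a single bond. The reacting atoms form a ring of six at the transition state, a chair.

What would one say from the structures alone? The forecaster reasoned that C5 would end up in a trisubstituted alkene, and it reasoned that the product should therefore be the more stable isomer. For the climb, the forecaster thought that the quaternary centre would weaken the bond to be broken. It reasoned that the substitution at C5 would already help at the transition state, and it thought that the methoxymethyl group would act as a spectator.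

Now we need a convention: barriers are counted from the reactant at its lowest located minimum; unless something else is named they are given in electronic energy, in the gas phase, at ωB97M-V/def2-TZVP//B3LYP-D3(BJ)/def2-SVP. For our saddle point the calculation gives a 38.5 kcal/mol barrier in electronic energy above the reactant at its lowest located minimum at ωB97M-V/def2-TZVP//B3LYP-D3(BJ)/def2-SVP in the gas phase. The blind forecast of 31.0 kcal/mol for the barrier in electronic energy above the reactant at its lowest located minimum at ωB97M-V/def2-TZVP//B3LYP-D3(BJ)/def2-SVP in the gas phase was 7.5 kcal/mol too low. Across the two sides we find a -0.7 kcal/mol reaction energy in electronic energy between the separate, relaxed molecules of the two sides at ωB97M-V/def2-TZVP//B3LYP-D3(BJ)/def2-SVP in the gas phase. On that energy, the blind forecast of -6.5 kcal/mol for the reaction energy in electronic energy between the separate, relaxed molecules of the two sides at ωB97M-V/def2-TZVP//B3LYP-D3(BJ)/def2-SVP in the gas phase was 5.8 kcal/mol too low.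

We walk through the kinds of energy next. With the vibrations' ground level added, we write a 37.7 kcal/mol barrier in electronic energy with zero-point energy above the reactant at its lowest located minimum at ωB97M-V/def2-TZVP//B3LYP-D3(BJ)/def2-SVP in the gas phase. The thermal step comes next: going from electronic energy to enthalpy at B3LYP-D3(BJ)/def2-SVP in the gas phase lowers the barrier, counted from the reactant at its lowest located minimum, by 1.5 kcal/mol. Then we have a 39.0 kcal/mol barrier in free energy (harmonic, 1 atm) above the reactant at its lowest located minimum at ωB97M-V/def2-TZVP//B3LYP-D3(BJ)/def2-SVP in the gas phase. In the treatment after Grimme, each vibration's entropy lies between that of a harmonic oscillator and that of a free rotor, closer to the rotor the softer the vibration is, while zero-point energy and enthalpy stay harmonic. With it we obtain a 38.5 kcal/mol barrier in free energy (low modes after Grimme, 1 atm) above the reactant at its lowest located minimum at ωB97M-V/def2-TZVP//B3LYP-D3(BJ)/def2-SVP in the gas phase. At the other standard state we get a 38.5 kcal/mol barrier in free energy (low modes after Grimme, 1 M) above the reactant at its lowest located minimum at ωB97M-V/def2-TZVP//B3LYP-D3(BJ)/def2-SVP in the gas phase.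

Finally the level: keeping the structures of the saddle point and of the minima on both sides as B3LYP-D3(BJ)/def2-SVP gave them, the barrier in electronic energy above the reactant at its lowest located minimum in the gas phase is 31.5 kcal/mol at B3LYP-D3(BJ)/def2-SVP, 31.4 kcal/mol at B3LYP-D3(BJ)/def2-TZVP, 33.1 kcal/mol at PBE0-D3(BJ)/def2-SVP, 32.7 kcal/mol at PBE0-D3(BJ)/def2-TZVP and 38.5 kcal/mol at ωB97M-V/def2-TZVP.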